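In the six-membered lactone `COC(=O)[c:1]1c(=O)o[cH:2][cH:9][cH:8]1`, C1 carries a methyl ester group and is also bonded to the ring carbonyl carbon, whereas C2 carries one hydrogen and is bonded to the ring oxygen. Between these two atoms stand C8 and C9, each with one hydrogen. Written with alternating bonds, the ring has one double bond between C1 and C8 and another between C9 and C2, so the four carbons form a diene unit with C1 and C2 as its ends. The partner `C[C:6](C=O)=[CH2:7]` has its carbon-carbon double bond between C6 and C7. C6 carries a methyl group and a formyl group, and C7 is a methylene end. Neither C1 nor C6 bears a hydrogen, while C2 bears one and C7 bears two.

The product as drawn is `COC(=O)[C@:1]12C(=O)O[C@H:2]([CH:9]=[CH:8]1)[CH2:7][C@:6]2(C)C=O`. Its connectivity shows which ends meet: C1 is bonded to C6, and C2 is bonded to C7. The two carbons that carry the substituents thus become neighbours, and each is a quaternary centre in the product. The methylene carbon C7 ends up next to C2, the carbon that holds the ring oxygen. Two bonds form in the same step and none breaks. A new six-membered carbon ring closes through C1, C6, C7, C2, C9 and C8. The carbonyl carbon and the ring oxygen of the lactone stay in place and now bridge C1 and C2, so the product is a bridged bicycle. The one carbon-carbon double bond left in it lies between C8 and C9, and C1, C2 and C6 are drawn as stereocentres.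

How high is the barrier to joining C1 with C6 and C2 with C7?

Each number in a solvent rests on single points at the gas-phase geometries, in electronic energy at B3LYP-D3(BJ)/def2-SVP, and is set against the gas phase; the barrier is counted from the complex of the two partners; up to 0.5 kcal/mol counts as about the same. The calculation finds a barrier of 18.5 kcal/mol in the gas phase for this step. With the conductor-like model, acetonitrile lowers the barrier by 1.7 kcal/mol; toluene lowers it by 1.0 kcal/mol. With SMD, acetonitrile lowers the barrier by 2.3 kcal/mol; toluene lowers it by 1.3 kcal/mol. Between the conductor-like model and SMD the barrier differs most for acetonitrile: by 0.6 kcal/mol, SMD's being the lower. Charges are IAO charges. The labelled atoms are the lactone ring carbons C1, C8, C9 and C2 and the alkene carbons C6 and C7: C1-C6 and C2-C7 form, C8-C9 rises to a double bond, and C1-C8, C9-C2 and C6-C7 each drop to a single bond. At the transition state the labelled atoms bear about as much charge, signs aside, as at the reactant end of the path. In every 100 steps computed alike whose labelled atoms bear about as much charge, signs aside, at the transition state, acetonitrile in the conductor-like model lowers the barrier in 48, raises it in 17 and leaves it about the same in 35: this step belongs to the 48 with the lower barrier; in SMD acetonitrile lowers this step's barrier.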